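Groups on the reacting atoms first, as drawn in `C[C@H:9]1[C@@H](C#N)[N:7]1[CH3:4]>>C[C:9]1=[N+:7]([CH2-:4])[C@@H]1C#N.[H][H]`: C9 bears a methyl group and H9, its carbon neighbour in the ring carries a cyano group, and N7 bears the methyl carbon C4, which holds H4. In this step a hydrogen-hydrogen bond forms, two carbon-hydrogen bonds break and a carbon-nitrogen single bond becomes a double bond; the steps of its class, steps that start from one molecule, taken from two public data sets and computed anew, all share this pattern of bonds between the same elements. The sorting looks at the changing bonds and at which of them share an atom, at nothing beyond in the molecule; the members hold up to 7 non-hydrogen atoms.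

The reactant is one neutral molecule, built on a three-membered ring of one nitrogen and two carbons. The two hydrogens that leave come from different carbons: H9 from the ring carbon C9, H4 from C4 outside the ring. C9 and C4 have no bond between them; N7 links them. C9-H9 and C4-H4 break in the same step, and H9-H4 forms, giving `[H][H]` as a separate molecule. What is new in the other product, `[CH2-:4][N+:7]1=[C:9](C)[C@H]1C#N`, is a double bond inside the ring, from C9 to N7. C9 now bears the methyl group, its ring carbon neighbour and that double bond, and it is a stereocentre no longer. N7 now carries a formal positive charge. C4 is now a methylene end with a formal negative charge, and the two charges on neighbouring atoms leave the molecule neutral overall.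

Electronic energies in the gas phase, barriers from the minimum at the reactant end of the path; both levels on geometries from B3LYP-D3(BJ)/def2-SVP. This step's barrier reads 83.4 kcal/mol at B3LYP/def2-SVP and 82.1 kcal/mol at B3LYP-D3(BJ)/def2-SVP, a move by -1.3 kcal/mol. In its class, 49 steps computed alike, the same change comes to -1.6 kcal/mol in the median and to between -2.1 kcal/mol and -1.2 kcal/mol in eight of ten: this step lies inside that span. Take the barrier at B3LYP/def2-SVP of a next step computed alike and add the median of its class; the barrier at B3LYP-D3(BJ)/def2-SVP should lie within 0.5 kcal/mol of that: the sum lay that near in eight of ten or more of the steps counted. Taken as it is, this step's barrier at B3LYP/def2-SVP misses the one at B3LYP-D3(BJ)/def2-SVP by 1.3 kcal/mol; with the median added it reads 81.8 kcal/mol and misses by 0.3 kcal/mol: within the allowance. This step belongs to the 49 steps counted. B3LYP-D3(BJ)/def2-SVP puts this step's barrier too low: on the same geometries ωB97M-V/def2-TZVP gives 91.3 kcal/mol.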